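`[CH:8]#[N+:2][NH-:7].C[C:3](C#N)=[CH2:5]>>C[C@:3]1(C#N)[CH:8]=[N:2][NH:7][CH2:5]1`

`[CH:8]#[N+:2][NH-:7].C[C:3](C)=[CH2:5]>>C[C:3]1(C)[CH:8]=[N:2][NH:7][CH2:5]1`

The two reactions shown share their class: either one, taken from left to right as drawn, is a 1,3-dipolar cycloaddition of a nitrile imine to an alkene.

Both reactions start from one nitrile imine, in which the terminal carbon C8 is triply bonded to N2; N2 is formally positive, and N7, which carries a hydrogen, is formally negative. Its partner in each reaction is an alkene whose terminal methylene carbon C5 is doubly bonded to C3, and C3 bears a methyl group. The right-hand side of each reaction is one five-membered ring of C3, C8, N2, N7 and C5. Two bonds are new there: C8-C3 and N7-C5 form. No two atoms bonded on the left are parted on the right: C8-N2 drops to a double bond, C3-C5 drops to a single bond, and the formal charges on N2 and N7 are gone. The one changed group is the second substituent on C3: a cyano group in the cyano member, a methyl group in the methyl member. On both sides of each reaction it sits directly on C3, an atom whose bonds change.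

Both reaction energies are defined alike: the difference between the separate, relaxed molecules of the two sides, with the left-hand side subtracted; which member has the lower, that is the more negative, reaction energy is said only for differences above 1.0 kcal/mol; the four numbers rest on the structures optimised in the gas phase; the level B3LYP-D3(BJ)/def2-SVP and electronic energy are common to the four reaction energies.

For the reaction energy in the gas phase the calculation returns -58.2 kcal/mol for the cyano member and -60.1 kcal/mol for the methyl member; the difference comes to 1.9 kcal/mol, and the lower value belongs to the methyl member.

Taken in a conductor-like polarizable continuum model of acetonitrile, the reaction energy is -56.7 kcal/mol in the cyano member's case and -58.9 kcal/mol in the methyl member's: a difference of 2.2 kcal/mol, and the methyl member lies lower.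

Subtracting the cyano member's reaction energy from the methyl member's gives the energy of a formal exchange: the methyl member's reaction forwards, the cyano member's backwards.

The cyano member's reaction energy shifts by +1.5 kcal/mol between the gas phase and the conductor-like model of acetonitrile; the methyl member's shifts by +1.2 kcal/mol; the difference between the two changes by 0.3 kcal/mol, from -1.9 kcal/mol to -2.2 kcal/mol.

For this class the count runs over 149 pairs, which draw on 178 reactions: this change of medium shifts a reaction energy by 1.1 kcal/mol and the difference within a pair by 0.8 kcal/mol, median sizes; in eight pairs out of ten the difference changes by at most 1.2 kcal/mol; of 101 pairs with a lower member in the gas phase, that member is still the lower in the conductor-like model of acetonitrile in 87, the other one in none, and the call is too close in 14; this pair is part of that count.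

If the pair is a new one of this class, the difference in the gas phase serves as the estimate in the conductor-like model of acetonitrile, to within 1.2 kcal/mol eight times out of ten; of the 101 ranked pairs the ranking survives in 87; single reaction energies are shifted more, but less than twice as much: 1.1 kcal/mol against 0.8 kcal/mol in the median; the 1.2 kcal/mol reflects how the differences scatter, not how accurate the continuum model is.

Carried over unchanged, this pair's difference would be off by 0.3 kcal/mol, within the 1.2 kcal/mol allowed; the ranking is the same both times: the methyl member lies lower in the gas phase and in the conductor-like model of acetonitrile.

How often such an estimate holds was counted on some computed cases of the class; for further cases it may hold less often.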